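Let us start with what is drawn. The reactant `FC(F)(F)C(F)(F)[C:5]([CH2:2][CH2:1][CH:7]=[CH2:9])=[CH2:6]` is a chain of six reacting carbons, C6, C5, C2, C1, C7 and C9, with a methylene end at each terminus. C5 carries the pentafluoroethyl group; C7 carries only hydrogen. C2 and C1 are the two saturated carbons in the middle. To reach `FC(F)(F)C(F)(F)[C:5](=[CH2:2])[CH2:6][CH2:9][CH:7]=[CH2:1]`, C9-C6 forms and C1-C2 breaks. C5-C6 drops to a single bond while C2-C5 rises to a double bond. C9-C7 drops to a single bond while C7-C1 rises to a double bond. At the transition state the reacting atoms form a ring of six atoms, in the boat shape.

What would one expect from the structures alone? The forecaster reasoned that product and reactant are the same molecule, so the reaction energy should vanish. The forecaster thought that the boat should cost more than a chair arrangement of the same atoms. It reasoned that the fluoroalkyl group on C5 would take something off the barrier by supporting radical-like character there.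

Now we need an energy, and a convention for it: what follows is electronic energy at ωB97M-V/def2-TZVP on geometries from B3LYP-D3(BJ)/def2-SVP in the gas phase wherever nothing else is named, with each barrier counted from the reactant at its lowest located minimum. For the climb to the saddle point the calculation finds a barrier of 43.8 kcal/mol in electronic energy above the reactant at its lowest located minimum at ωB97M-V/def2-TZVP//B3LYP-D3(BJ)/def2-SVP in the gas phase. On that height, the blind forecast of 40.0 kcal/mol for the barrier in electronic energy above the reactant at its lowest located minimum at ωB97M-V/def2-TZVP//B3LYP-D3(BJ)/def2-SVP in the gas phase lies 3.8 kcal/mol under the calculated value. Across the two sides, the blind forecast of 0.0 kcal/mol for the reaction energy in electronic energy between the separate, relaxed molecules of the two sides at ωB97M-V/def2-TZVP//B3LYP-D3(BJ)/def2-SVP in the gas phase lies 0.1 kcal/mol under the calculated value and counts as a hit.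

That is one way of quoting this saddle point, and we can walk through the others. With the vibrational ground level included, going from electronic energy to electronic energy with zero-point energy at B3LYP-D3(BJ)/def2-SVP in the gas phase lowers the barrier, counted from the reactant at its lowest located minimum, by 1.3 kcal/mol. One kind further, going from electronic energy to enthalpy at B3LYP-D3(BJ)/def2-SVP in the gas phase lowers the barrier, counted from the reactant at its lowest located minimum, by 1.8 kcal/mol. The free energy of activation is the free energy of the saddle point minus that of the reactant, the quantity that enters a rate expression. In the harmonic treatment we get a barrier of 43.3 kcal/mol in free energy (harmonic, 1 atm) above the reactant at its lowest located minimum at ωB97M-V/def2-TZVP//B3LYP-D3(BJ)/def2-SVP in the gas phase. Treating the low modes after Grimme leaves us with a barrier of 43.2 kcal/mol in free energy (low modes after Grimme, 1 atm) above the reactant at its lowest located minimum at ωB97M-V/def2-TZVP//B3LYP-D3(BJ)/def2-SVP in the gas phase. Changing the standard state, we write down a barrier of 43.2 kcal/mol in free energy (low modes after Grimme, 1 M) above the reactant at its lowest located minimum at ωB97M-V/def2-TZVP//B3LYP-D3(BJ)/def2-SVP in the gas phase.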